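Here is today's step, with labels on the reacting atoms: `C[S:9]CC1CC1.N#C[CH2:5][Br:1]>>C[S@@+:9](CC1CC1)[CH2:5]C#N.[Br-:1]`. The forecaster reasoned that the cyano group on C5 should matter most. The step drawn here, read from left to right, is a bimolecular alkylation of a sulfide by an alkyl halide to a sulfonium salt. Partner A is `C[S:9]CC1CC1`, which bears S9, and partner B is `N#C[CH2:5][Br:1]`, which bears Br1 and C5.

Read the drawing with me. S9 carries a methyl group and a cyclopropylmethyl group, and C5 carries the cyano group and Br1. The S9-C5 bond forms and the C5-Br1 bond breaks. S9 ends up with a formal positive charge, and Br1 leaves as bromide.

What would you do with only this drawing? The forecaster pictured S9 coming in at C5 from the side opposite Br1. It reasoned that the cyano group should make C5 a stronger electrophile, and it judged bromide a good leaving group. How long should the two bonds be at the saddle point? The forecaster reasoned that S9-C5 should be stretched past its equilibrium length, and it expected C5-Br1 to be elongated to around the same distance. What about the look of the transition state? The forecaster argued that an activated electrophile and a charge-separated product in a polar medium should give fairly symmetric bond orders, and it concluded that the transition state would be central. And the height? The forecaster expected a barrier somewhat lower than for an unactivated primary bromide with a sulfide, even after the entropy loss of bringing two molecules together.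

Now to the calculation. The path has a single stage. At the saddle point the reacting atoms show an angle S9-C5-Br1 of 172° at the transition state, and the motion across it has a single imaginary frequency of 412i cm-1. Which bonds share that motion? S9-C5 makes up 52% of the stretching of the two forming and breaking bonds in the imaginary mode, and C5-Br1 makes up 48% of the stretching of the two forming and breaking bonds in the imaginary mode.

Take the new bond: the computed structures give an S9-C5 distance of 1.83 Å at the product end of the path and an S9-C5 distance of 2.47 Å at the transition state. The forecast of 2.40 Å for S9-C5 was 0.07 Å too short, which counts as a hit. Now the bond that goes: here you have a C5-Br1 distance of 1.98 Å at the reactant end of the path and a C5-Br1 distance of 2.50 Å at the transition state. The forecast of 2.42 Å for C5-Br1 was 0.08 Å too short, which counts as a hit.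

How far have the bonds come at this point? You need a yardstick here: by bond order is meant the Wiberg bond order in the IAO basis, by charge the IAO charge, at B3LYP-D3(BJ)/ma-def2-SVP (with p functions on hydrogen). The optimised structure has S9-C5 with a bond order of 0.39 at the transition state and C5-Br1 with a bond order of 0.44. S9-C5 stands at 40% of its change in bond order, and C5-Br1 stands at 55% of its change in bond order. On average the two forming and breaking bonds stand at 47% of their change in bond order. The same point carries a synchronicity of 0.84 at the transition state. The blind forecast that the transition state would be central holds: this is a central transition state.

Now follow the charge, atom by atom. On the sulfur side you see a charge of 0.04 e on S9 at the reactant end of the path and a charge of 0.33 e on S9 at the transition state. On the bromine side you see a charge of -0.05 e on Br1 at the reactant end of the path and a charge of -0.54 e on Br1 at the transition state. Counted by molecule, partner A has given up 0.42 e of charge at the transition state, and partner B has taken up 0.42 e of charge at the transition state.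

Energies come in now. What follows is free energy (harmonic, 1 M) at ωB97M-V/def2-TZVP on geometries from B3LYP-D3(BJ)/ma-def2-SVP (with p functions on hydrogen) in a conductor-like polarizable continuum model of acetonitrile wherever nothing else is named, with each barrier counted from the separated molecules; the geometries were optimised in that medium too. Which way do the frontier orbitals face? The gap from the HOMO of partner B to the LUMO of partner A at B3LYP-D3(BJ)/ma-def2-SVP (with p functions on hydrogen), 8.6 eV, is larger than the gap from the HOMO of partner A to the LUMO of partner B at B3LYP-D3(BJ)/ma-def2-SVP (with p functions on hydrogen), 4.4 eV. Next, split the cost between the two partners. The 0.3 kcal/mol of electronic energy to distort partner A, the 24.4 kcal/mol of electronic energy to distort partner B and the electronic interaction energy of -16.0 kcal/mol between them add up to the barrier of 8.7 kcal/mol in electronic energy above the separated molecules at B3LYP-D3(BJ)/ma-def2-SVP (with p functions on hydrogen) in a conductor-like polarizable continuum model of acetonitrile. The step as drawn carries a reaction energy of 0.7 kcal/mol in free energy (harmonic, 1 M) between the separate, relaxed molecules of the two sides at ωB97M-V/def2-TZVP//B3LYP-D3(BJ)/ma-def2-SVP (with p functions on hydrogen) in a conductor-like polarizable continuum model of acetonitrile. One number remains, the height you came for: the calculation gives a barrier in free energy (harmonic, 1 M) above the separated molecules at ωB97M-V/def2-TZVP//B3LYP-D3(BJ)/ma-def2-SVP (with p functions on hydrogen) in a conductor-like polarizable continuum model of acetonitrile that comes to 27.1 kcal/mol. The blind forecast of 18.0 kcal/mol for the barrier in free energy (harmonic, 1 M) above the separated molecules at ωB97M-V/def2-TZVP//B3LYP-D3(BJ)/ma-def2-SVP (with p functions on hydrogen) in a conductor-like polarizable continuum model of acetonitrile was 9.1 kcal/mol too low.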